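`CC(=O)[N-:3][N+:7](C)=[CH2:9].CCO[C:8]#[CH:1]`

The bonds to be made are C9-C1 and N3-C8, in the step drawn as `CC(=O)[N-:3][N+:7](C)=[CH2:9].CCO[C:8]#[CH:1]>>CCO[C:8]1=[CH:1][CH2:9][N:7](C)[N:3]1C(C)=O`. As drawn, from left to right, this step is a 1,3-dipolar cycloaddition of an azomethine imine to an alkyne. On the left stand two molecules. The azomethine imine `CC(=O)[N-:3][N+:7](C)=[CH2:9]` is a chain of three atoms: N3 carries the formal negative charge and an acetyl group, N7 carries the formal positive charge and a methyl group, and C9 is a methylene end, double-bonded to N7. The alkyne `CCO[C:8]#[CH:1]` has a triple bond between C8, which bears an ethoxy group, and C1, which bears one hydrogen. On the right stands one molecule, `CCO[C:8]1=[CH:1][CH2:9][N:7](C)[N:3]1C(C)=O`, holding one ring of five atoms, two of them nitrogen atoms bonded to each other. The new bond C9-C1 joins the methylene end to the hydrogen-bearing alkyne carbon, and the new bond N3-C8 joins the acetyl-bearing nitrogen to the ethoxy-bearing carbon, closing the ring. No bond between two atoms disappears from the drawing. C9-N7 drops to a single bond. C1-C8 drops to a double bond, and the ethoxy group stands on one end of it. Neither nitrogen carries a formal charge in the product. The class is one in which two molecules become one; geometries, harmonic frequencies and energies are all computed at B3LYP-D3(BJ)/def2-SVP in the gas phase; both reaction energies are taken between the separate, relaxed molecules of the two sides, the reactant side's energy being taken off the product side's. In electronic energy the reaction energy is -70.5 kcal/mol, with zero-point energy -66.1 kcal/mol: this step's correction comes to +4.4 kcal/mol. The correction is a change in zero-point energy, the energy that every vibration keeps even at absolute zero: two molecules end as one, so free motion has turned into further vibrations, and the product side holds more zero-point energy. Whatever the class, over 22,029 computed steps in which two molecules become one, the largest with 28 non-hydrogen atoms, the median of the corrections is +4.5 kcal/mol and four in five fall between +3.4 kcal/mol and +5.6 kcal/mol; a step of an unknown class can go by this: add 4.5 kcal/mol to its electronic reaction energy, give or take 1.1 kcal/mol. That margin comes from the classes counted, most of them cycloadditions, and holds less often outside them. The 137 steps counted for this class have their median correction at +4.4 kcal/mol, and four in five of the corrections lie between +4.0 kcal/mol and +4.7 kcal/mol; this step lies inside that range. For a further step of the class: add 4.4 kcal/mol to its electronic reaction energy to obtain the one with zero-point energy; margin 0.4 kcal/mol, as far as that range reaches from the median; what the margin covers is the correction's spread, not the error of a reaction energy. Worked on this step, the rule by the count of molecules gives -66.0 kcal/mol; computed: -66.1 kcal/mol; 0.1 kcal/mol apart, inside the count's margin of 1.1 kcal/mol. The class's rule on this step: -70.5 kcal/mol plus 4.4 kcal/mol gives -66.1 kcal/mol, which is the computed value to the tenth; the nearer estimate is the class's.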